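Start with what sits on the reacting atoms in `N#CC[N:1]=[N+:6]=[N-:4].CN(C)C(=O)[CH:2]=[C:3](C)C>>CN(C)C(=O)[C@H:2]1[N:4]=[N:6][N:1](CC#N)[C:3]1(C)C`. On the azide, N1 carries the cyanomethyl group. On the alkene, C3 carries two methyl groups, and C2 carries one hydrogen and the dimethylamide group. What has to happen? Two bonds must form, N1-C3 and N4-C2, and a ring of five atoms closes.

The step drawn here, read from left to right, is a 1,3-dipolar cycloaddition of an azide to an alkene.

What would you expect for the barrier from these structures alone? The forecaster reasoned that conjugation with the amide carbonyl should help the azide add. It thought the cyanomethyl group would dampen the azide. It also thought the dimethylamino part of the amide would slow the step. The forecaster judged that the two methyl groups on C3 should be the main obstacle. It expected the approach of N1 to that carbon to push the barrier above that of a plain terminal alkene. And the energy of the whole step? The forecaster reasoned that trading two pi bonds for two sigma bonds and a ring should pay well. It expected the quaternary carbon, the lost conjugation and the ring itself to trim that gain.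

Now to the numbers, with one convention in place: what follows is electronic energy at ωB97M-V/def2-TZVP on geometries from B3LYP-D3(BJ)/def2-SVP in the gas phase, with each barrier counted from the separated molecules, wherever nothing else is named. The calculation finds a barrier of 17.5 kcal/mol at ωB97M-V/def2-TZVP//B3LYP-D3(BJ)/def2-SVP in the gas phase, in electronic energy, above the separated molecules. The blind forecast of 27.0 kcal/mol for the barrier in electronic energy above the separated molecules at ωB97M-V/def2-TZVP//B3LYP-D3(BJ)/def2-SVP in the gas phase lies 9.5 kcal/mol over the calculated value.

Now change the kind of energy. Zero-point energy brings a barrier of 18.6 kcal/mol at ωB97M-V/def2-TZVP//B3LYP-D3(BJ)/def2-SVP in the gas phase, in electronic energy with zero-point energy, above the separated molecules. Enthalpy comes next, with a barrier of 18.1 kcal/mol at ωB97M-V/def2-TZVP//B3LYP-D3(BJ)/def2-SVP in the gas phase, in enthalpy, above the separated molecules. Then you reach a barrier of 32.3 kcal/mol at ωB97M-V/def2-TZVP//B3LYP-D3(BJ)/def2-SVP in the gas phase, in free energy (harmonic, 1 atm), above the separated molecules. What does the treatment of low modes after Grimme do? It gives each vibration an entropy between that of a harmonic oscillator and that of a free rotor, the closer to the rotor the softer the vibration. That treatment gives a barrier of 32.9 kcal/mol at ωB97M-V/def2-TZVP//B3LYP-D3(BJ)/def2-SVP in the gas phase, in free energy (low modes after Grimme, 1 atm), above the separated molecules. Change the standard state, and the harmonic value becomes a barrier of 30.4 kcal/mol at ωB97M-V/def2-TZVP//B3LYP-D3(BJ)/def2-SVP in the gas phase, in free energy (harmonic, 1 M), above the separated molecules. The treatment after Grimme ends at a barrier of 31.0 kcal/mol at ωB97M-V/def2-TZVP//B3LYP-D3(BJ)/def2-SVP in the gas phase, in free energy (low modes after Grimme, 1 M), above the separated molecules.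

From where do you count? Everything so far starts at the separated molecules. Start from the complex of the two partners, and you get a barrier of 23.1 kcal/mol at ωB97M-V/def2-TZVP//B3LYP-D3(BJ)/def2-SVP in the gas phase, in electronic energy, above the complex of the two partners. The same zero gives a barrier of 25.0 kcal/mol at ωB97M-V/def2-TZVP//B3LYP-D3(BJ)/def2-SVP in the gas phase, in free energy (low modes after Grimme, 1 M), above the complex of the two partners. Counted from the complex of the two partners the barrier in electronic energy at B3LYP-D3(BJ)/def2-SVP in the gas phase is 7.8 kcal/mol higher than counted from the separated molecules. The depth of the complex is no sharp number here: in a double-zeta basis close partners borrow each other's basis functions, and that lowers both the complex and the transition state by a few kcal/mol against the separated molecules.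

Where does the step lead? The path shows a reaction energy of -19.1 kcal/mol at B3LYP-D3(BJ)/def2-SVP in the gas phase, in electronic energy, between the minima at the two ends of the path. The path also has a reaction energy of -24.0 kcal/mol at ωB97M-V/def2-TZVP//B3LYP-D3(BJ)/def2-SVP in the gas phase, in electronic energy, between the minima at the two ends of the path. The step has a reaction energy of -31.0 kcal/mol at ωB97M-V/def2-TZVP//B3LYP-D3(BJ)/def2-SVP in the gas phase, in electronic energy, between the separate, relaxed molecules of the two sides. The blind forecast of -29.0 kcal/mol for the reaction energy in electronic energy between the separate, relaxed molecules of the two sides at ωB97M-V/def2-TZVP//B3LYP-D3(BJ)/def2-SVP in the gas phase lies 2.0 kcal/mol over the calculated value and counts as a hit.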